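`C[N-:3][N+:5]#[C:4]C(F)(F)F.CO[C@H](C)[CH:9]=[O:7]`

The ring in which the bonds change has five atoms, N3, N5, C4, O7 and C9, and it comes out of this reaction: `C[N-:3][N+:5]#[C:4]C(F)(F)F.CO[C@H](C)[CH:9]=[O:7]>>CO[C@H](C)[C@H:9]1[N:3](C)[N:5]=[C:4](C(F)(F)F)[O:7]1`. As drawn, from left to right, this step is a 1,3-dipolar cycloaddition of a nitrile imine to a carbonyl group. Partner A is `C[N-:3][N+:5]#[C:4]C(F)(F)F`, which bears N3, C4 and N5, and partner B is `CO[C@H](C)[CH:9]=[O:7]`, which bears O7 and C9.

Read the drawing atom by atom. C4-O7 and N3-C9 are the two new bonds, and they close the ring. O7-C9 drops to a single bond. C4-N5 is drawn triple on the left and double on the right. A trifluoromethyl group sits on C4 and a methyl group on N3. C9 carries a hydrogen, and next to it stands a stereocentre with a methyl and a methoxy group. Three things are open: how the new bonds take shape, which partner hands charge to the other, and how high the climb is.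

Start with the geometry. The saddle point has lengths of 2.13 Å for C4-O7 and 2.13 Å for N3-C9 at the transition state. For comparison, the path ends with C4-O7 at 1.36 Å at the product end of the path and N3-C9 at 1.47 Å.

By bond order is meant the Wiberg bond order in the IAO basis, by charge the IAO charge, at B3LYP-D3(BJ)/def2-SVP. How far have the new bonds come? The calculation has a C4-O7 bond order of 0.22 at the transition state and an N3-C9 bond order of 0.30. What remains of the old bonds at that point? There we find an O7-C9 bond order of 1.62 and a C4-N5 bond order of 1.97. On average the two forming bonds stand at 25% of their change in bond order, and this is an early transition state. Along the path the bonds change in one stage, and along the path N3-C9 and C4-O7 change together.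

Which way does charge move on the way up? Partner A has given up 0.12 e of charge at the transition state, and partner B has taken up 0.12 e of charge at the transition state. The orbitals of the separate partners bear on the same question: the gap from the HOMO of partner A to the LUMO of partner B at B3LYP-D3(BJ)/def2-SVP, 6.1 eV, is larger than the gap from the HOMO of partner B to the LUMO of partner A at B3LYP-D3(BJ)/def2-SVP, 5.7 eV.

Now the height of the climb. The level is ωB97M-V/def2-TZVP//B3LYP-D3(BJ)/def2-SVP in the gas phase and the energies are given in electronic energy, unless something else is named; a barrier is counted from the complex of the two partners. The calculation gives a 9.6 kcal/mol barrier in electronic energy above the complex of the two partners at ωB97M-V/def2-TZVP//B3LYP-D3(BJ)/def2-SVP in the gas phase.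

What does it take to bend each partner into shape? Here the electronic distortion energy of partner B at B3LYP-D3(BJ)/def2-SVP in the gas phase, 4.5 kcal/mol, is smaller than that of partner A, 15.5 kcal/mol. Once bent, the two partners meet with an electronic interaction energy of -20.5 kcal/mol between the two distorted partners at the transition state at B3LYP-D3(BJ)/def2-SVP in the gas phase.

Where does the step end? The ring closes with a reaction energy in electronic energy between the minima at the two ends of the path at ωB97M-V/def2-TZVP//B3LYP-D3(BJ)/def2-SVP in the gas phase that comes to -56.8 kcal/mol.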